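The question is which numbers can be quoted as the barrier of one step, and what each of them counts.

In `[CH:8]#[N+:2][S-:4].C[C:1](c1ncco1)=[O:6]>>C[C@:1]1(c2ncco2)[S:4][N:2]=[CH:8][O:6]1`, the carbonyl carbon C1 bears a methyl group, a ring carbon and the oxygen O6. That ring has five members and holds one nitrogen and one oxygen. In the other partner, C8 carries a hydrogen and is triply bonded to N2, which bears the formal positive charge, and S4 at the other end bears the formal negative charge. Two bonds form, C8-O6 and S4-C1, while C8-N2 drops to a double bond and O6-C1 drops to a single bond. The product `C[C@@]1(c2ncco2)OC=NS1` holds a new five-membered ring. As drawn, from left to right, this step is a 1,3-dipolar cycloaddition of a nitrile sulfide to a carbonyl group.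

How high is the saddle point of this step, in which kind of energy, and counted from where? What follows is electronic energy at ωB97M-V/def2-TZVP on geometries from B3LYP-D3(BJ)/def2-SVP in the gas phase wherever nothing else is named, with each barrier counted from the separated molecules. For this saddle point the calculation has a barrier of 7.1 kcal/mol in electronic energy above the separated molecules at ωB97M-V/def2-TZVP//B3LYP-D3(BJ)/def2-SVP in the gas phase.

What does the zero-point term do to this number? Zero-point energy is the energy that the vibrations of a molecule keep even in their lowest state. With that term included, the step shows a barrier of 8.6 kcal/mol in electronic energy with zero-point energy above the separated molecules at ωB97M-V/def2-TZVP//B3LYP-D3(BJ)/def2-SVP in the gas phase. The next kind of energy is enthalpy, and the saddle point stands at a barrier of 7.8 kcal/mol in enthalpy above the separated molecules at ωB97M-V/def2-TZVP//B3LYP-D3(BJ)/def2-SVP in the gas phase.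

The harmonic treatment brings a barrier of 19.9 kcal/mol in free energy (harmonic, 1 atm) above the separated molecules at ωB97M-V/def2-TZVP//B3LYP-D3(BJ)/def2-SVP in the gas phase. Treating the low modes after Grimme brings a barrier of 20.3 kcal/mol in free energy (low modes after Grimme, 1 atm) above the separated molecules at ωB97M-V/def2-TZVP//B3LYP-D3(BJ)/def2-SVP in the gas phase. The standard state is the remaining setting. Moving to the other standard state in the harmonic treatment gives a barrier of 18.0 kcal/mol in free energy (harmonic, 1 M) above the separated molecules at ωB97M-V/def2-TZVP//B3LYP-D3(BJ)/def2-SVP in the gas phase. With both settings in place the step has a barrier of 18.4 kcal/mol in free energy (low modes after Grimme, 1 M) above the separated molecules at ωB97M-V/def2-TZVP//B3LYP-D3(BJ)/def2-SVP in the gas phase.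

From where is the barrier counted? Two partners can start as separated molecules or as the complex that they form. Taking that complex as the zero, the calculation arrives at a barrier of 14.2 kcal/mol in electronic energy above the complex of the two partners at ωB97M-V/def2-TZVP//B3LYP-D3(BJ)/def2-SVP in the gas phase. The same zero serves the free-energy count, which comes to a barrier of 16.6 kcal/mol in free energy (low modes after Grimme, 1 M) above the complex of the two partners at ωB97M-V/def2-TZVP//B3LYP-D3(BJ)/def2-SVP in the gas phase. How far apart do the two zeros lie? Counted from the complex of the two partners the barrier in electronic energy at B3LYP-D3(BJ)/def2-SVP in the gas phase is 8.7 kcal/mol higher than counted from the separated molecules. Keep basis-set superposition in mind: with a double-zeta basis, partners that sit close use each other's basis functions, so the complex and the saddle point both come out a few kcal/mol too low relative to the separated molecules.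

Where does the step lead? The step has a reaction energy of -31.5 kcal/mol in electronic energy between the minima at the two ends of the path at ωB97M-V/def2-TZVP//B3LYP-D3(BJ)/def2-SVP in the gas phase. It also has a reaction energy of -23.0 kcal/mol in electronic energy between the minima at the two ends of the path at B3LYP-D3(BJ)/def2-SVP in the gas phase.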